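In the reaction as drawn, `C1CC1[N+:5](=[CH2:4])[O-:1].C/[N:7]=[CH:9]/CC(F)F>>C[N:7]1[CH2:4][N:5](C2CC2)[O:1][C@H:9]1CC(F)F`, a cyclopropyl ring sits on N5, the positively charged middle atom of the dipole, which is bonded to the negatively charged O1 and the methylene end C4. In the imine, a methyl group sits on N7, and C9 carries one hydrogen and a methylene group that leads to a difluoromethyl end. Two new bonds are drawn, C4-N7 and O1-C9. C4-N5 and N7-C9 each drop to a single bond. The step drawn here, read from left to right, is a 1,3-dipolar cycloaddition of a nitrone to an imine. At the saddle point the reacting atoms form a ring of five atoms, and the arrangement is endo. The saddle point and the minima on both sides were optimised at B3LYP-D3(BJ)/def2-SVP; every other level is a single point on those geometries. How high is the barrier at each level, and how far does each value lie from that of the geometry's own level?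

Unless the sentence names something else, read every energy as electronic energy at B3LYP-D3(BJ)/def2-SVP in the gas phase and every barrier as measured from the separated molecules. The calculation assigns the step a barrier that comes to 3.6 kcal/mol in electronic energy above the separated molecules at B3LYP-D3(BJ)/def2-SVP in the gas phase. The single point with the same basis set yields a barrier that comes to 12.2 kcal/mol in electronic energy above the separated molecules at B3LYP/def2-SVP//B3LYP-D3(BJ)/def2-SVP in the gas phase. A change of basis set brings a barrier that comes to 4.4 kcal/mol in electronic energy above the separated molecules at B3LYP-D3(BJ)/6-31G(d)//B3LYP-D3(BJ)/def2-SVP in the gas phase. With that basis set, a further functional yields a barrier that comes to 5.0 kcal/mol in electronic energy above the separated molecules at M06-2X/6-31G(d)//B3LYP-D3(BJ)/def2-SVP in the gas phase. Another single point has a barrier that comes to 7.4 kcal/mol in electronic energy above the separated molecules at PBE0-D3(BJ)/def2-TZVP//B3LYP-D3(BJ)/def2-SVP in the gas phase. The last one has a barrier that comes to 8.1 kcal/mol in electronic energy above the separated molecules at ωB97X-D/6-311+G(d,p)//B3LYP-D3(BJ)/def2-SVP in the gas phase.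

Now the reaction energies. The step carries a reaction energy of -24.7 kcal/mol in electronic energy between the separate, relaxed molecules of the two sides at B3LYP-D3(BJ)/def2-SVP in the gas phase. The first two single points give a reaction energy of -17.7 kcal/mol in electronic energy between the separate, relaxed molecules of the two sides at B3LYP/def2-SVP//B3LYP-D3(BJ)/def2-SVP in the gas phase and a reaction energy of -24.8 kcal/mol in electronic energy between the separate, relaxed molecules of the two sides at B3LYP-D3(BJ)/6-31G(d)//B3LYP-D3(BJ)/def2-SVP in the gas phase. The next two give a reaction energy of -33.4 kcal/mol in electronic energy between the separate, relaxed molecules of the two sides at M06-2X/6-31G(d)//B3LYP-D3(BJ)/def2-SVP in the gas phase and a reaction energy of -26.0 kcal/mol in electronic energy between the separate, relaxed molecules of the two sides at PBE0-D3(BJ)/def2-TZVP//B3LYP-D3(BJ)/def2-SVP in the gas phase. The last single point gives a reaction energy of -26.2 kcal/mol in electronic energy between the separate, relaxed molecules of the two sides at ωB97X-D/6-311+G(d,p)//B3LYP-D3(BJ)/def2-SVP in the gas phase.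

What remains is the distance of each barrier from the geometry's own level, taken in the same order. For the first single point, set against B3LYP-D3(BJ)/def2-SVP, B3LYP/def2-SVP//B3LYP-D3(BJ)/def2-SVP raises the barrier, counted from the separated molecules, by 8.6 kcal/mol; both barriers are in electronic energy in the gas phase. For the second, set against B3LYP-D3(BJ)/def2-SVP, B3LYP-D3(BJ)/6-31G(d)//B3LYP-D3(BJ)/def2-SVP moves the barrier, counted from the separated molecules, by 0.8 kcal/mol: the two values count as about the same; both barriers are in electronic energy in the gas phase. For the third, set against B3LYP-D3(BJ)/def2-SVP, M06-2X/6-31G(d)//B3LYP-D3(BJ)/def2-SVP raises the barrier, counted from the separated molecules, by 1.4 kcal/mol; both barriers are in electronic energy in the gas phase. For the fourth, set against B3LYP-D3(BJ)/def2-SVP, PBE0-D3(BJ)/def2-TZVP//B3LYP-D3(BJ)/def2-SVP raises the barrier, counted from the separated molecules, by 3.8 kcal/mol; both barriers are in electronic energy in the gas phase. Finally, set against B3LYP-D3(BJ)/def2-SVP, ωB97X-D/6-311+G(d,p)//B3LYP-D3(BJ)/def2-SVP raises the barrier, counted from the separated molecules, by 4.5 kcal/mol; both barriers are in electronic energy in the gas phase.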